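The first thought on seeing the structures goes to the bridge of two nitrogens on the left, and to the small molecule on the far right: `CC(C)[C@@H]1[C@@H](C)[C@@H:9]2[CH:4]=[N:8][C@H:1]1[N:3]=[N:6]2>>CC(C)[C@@H]1[C@@H](C)[CH:9]=[CH:4][N:8]=[CH:1]1.[N:6]#[N:3]`.

As drawn, from left to right, this step is a retro-Diels-Alder loss of dinitrogen from the bridged adduct of an azine and an alkene or allene.

What does the drawing itself say? Two bridgehead carbons, C1 and C9, are joined by three bridges of two atoms each: N3 and N6 with their double bond, N8 and C4 with theirs, and two saturated carbons, one bearing the isopropyl group and one the methyl group. C1 is bonded to N3, to N8 and to the isopropyl carbon. C9 is bonded to N6, to C4 and to the methyl carbon. On the way to the right-hand side, C9-N6 and N3-C1 break. C9-C4 rises to a double bond, C1-N8 rises to a double bond, N6-N3 rises to a triple bond, and N8-C4 drops to a single bond. N3 and N6 leave as dinitrogen, and the six-membered ring that remains holds N8.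

How high should the barrier stand? The forecaster reasoned that a weak azo linkage giving way to dinitrogen and a conjugated ring should supply a large driving force. A step with so strong a push should pass through a transition state that resembles the reactant, early on the path, with both breaking bonds stretched and the nitrogen still clearly bound. The forecaster expected a barrier below that of an ordinary all-carbon adduct of this kind.

Which of the two bonds should stretch further? C1 sits between two nitrogens, N3 and N8. The forecaster reasoned that stretching N3-C1 would let the lone pair of N8 support the electron deficiency developing at C1. C9 should have no such neighbouring heteroatom to help. The forecaster concluded that N3-C1 should be the more stretched bond at the transition state, with C9-N6 trailing it.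

What do the energies come to? The setting, unless another is named: electronic energy, ωB97M-V/def2-TZVP//B3LYP-D3(BJ)/def2-SVP, the gas phase, with a barrier measured from the minimum at the reactant end of the path. The whole step comes out with a reaction energy that comes to -34.6 kcal/mol in electronic energy between the minima at the two ends of the path at ωB97M-V/def2-TZVP//B3LYP-D3(BJ)/def2-SVP in the gas phase. For the climb, the calculation finds a barrier that comes to 10.8 kcal/mol in electronic energy above the minimum at the reactant end of the path at ωB97M-V/def2-TZVP//B3LYP-D3(BJ)/def2-SVP in the gas phase. The blind forecast of 21.0 kcal/mol for the barrier in electronic energy above the minimum at the reactant end of the path at ωB97M-V/def2-TZVP//B3LYP-D3(BJ)/def2-SVP in the gas phase proved 10.2 kcal/mol too high.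

How long are the two breaking bonds at the top of the path? The computed path runs from C9-N6 at 1.51 Å at the reactant end of the path to C9-N6 at 1.86 Å at the transition state. The forecast of 2.05 Å for C9-N6 proved 0.19 Å too long. At the other bridgehead, the optimised structures have N3-C1 at 1.51 Å at the reactant end of the path and N3-C1 at 1.80 Å at the transition state. The forecast of 2.25 Å for N3-C1 proved 0.45 Å too long.

How far has the step come at that point? By bond order is meant the Wiberg bond order in the IAO basis, by charge the IAO charge, at B3LYP-D3(BJ)/def2-SVP. Side by side, C9-N6 at the transition state, 1.86 Å, is longer than N3-C1, 1.80 Å. The forecast that N3-C1 would be the more stretched bond does not hold. The bond order of C9-N6 at the transition state, 0.55, and that of N3-C1, 0.59, are about the same. The atoms of the ring show C9-C4 with a bond order of 1.26 at the transition state, C1-N8 with a bond order of 1.27 and N8-C4 with a bond order of 1.57. In the departing pair of nitrogens stands N6-N3 with a bond order of 2.34. C9-N6 stands at 41% of its change in bond order, and N3-C1 stands at 37% of its change in bond order. The two breaking bonds have made 39% of their change in bond order on average. C9-N6 and N3-C1 are about equally far along at the transition state. Along the path the bonds change in one stage. The blind forecast that the transition state would be early holds: this is an early transition state.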